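The single change between the two structures is one substituent on the benzene ring: the methyl member carries a methyl group where the bromo member carries a bromine atom. The methyl member reacts as drawn in `Cc1ccc[c:5]([C:6](=[O:8])[N-:4][N+:3](C)(C)C)c1>>Cc1ccc[c:5]([N:4]=[C:6]=[O:8])c1.C[N:3](C)C`, and the bromo member starts from `C[N+:3](C)(C)[N-:4][C:6](=[O:8])[c:5]1cccc(Br)c1`. In both, the ring carbon C5 is bonded to the carbonyl carbon C6, C6 to the anionic nitrogen N4, and N4 to the cationic nitrogen N3, which bears three methyl groups.

One drawn bond forms and two break: C5-N4 forms, while C5-C6 and N4-N3 break. The aryl ring so passes from C6 to N4, trimethylamine departs, and C6-N4 rises to a double bond in the isocyanate. The varied group stands neither on an atom that gains or loses a bond nor on a neighbour of one: it sits on a ring carbon meta to C5, with one other ring carbon between the two.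

Two questions are open at this distance. Does the swap reach the barrier of a step that takes place at C5, C6, N4 and N3? And does it alter the way the three bonds share the change at the transition state? The comparison is confined to these two members, and every statement below concerns them alone.

As for the energies, unless something else is named, an energy here is an electronic energy at ωB97M-V/def2-TZVP on geometries from B3LYP-D3(BJ)/def2-SVP in the gas phase and a barrier is counted from the minimum at the reactant end of the path. Going from the methyl member to the bromo member raises the barrier in electronic energy above the minimum at the reactant end of the path at ωB97M-V/def2-TZVP//B3LYP-D3(BJ)/def2-SVP in the gas phase by 2.0 kcal/mol, from 37.9 kcal/mol to 39.9 kcal/mol.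

The transition states come next, and with them the progress of each bond; bond orders are Wiberg bond orders in the IAO basis, at B3LYP-D3(BJ)/def2-SVP. Along the path, the transition state is central in both members. The ring meets the reacting atoms at C5. The bonds to ask about are therefore those at that carbon, each set against N4-N3, the bond to the departing amine.

How does the new bond C5-N4 stand against N4-N3? At the transition state of the methyl member, N4-N3 is further along than C5-N4, and at the transition state of the bromo member, C5-N4 is less advanced than N4-N3. And how does C5-C6 stand against it? At the transition state of the methyl member, C5-C6 is less advanced than N4-N3, and N4-N3 is further along than C5-C6 at the transition state of the bromo member.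

How do the two saddle points compare in their bond lengths and in how evenly the bonds change? The two members are about the same in the C5-N4 distance, the C5-C6 distance, the N4-N3 distance, the mean share of their change in bond order that the three forming and breaking bonds have made and the synchronicity, all at the transition state.

Where does each step end? The reaction energy in electronic energy between the minima at the two ends of the path at ωB97M-V/def2-TZVP//B3LYP-D3(BJ)/def2-SVP in the gas phase for the methyl member, -23.4 kcal/mol, is lower than that for the bromo member, -22.1 kcal/mol.

The same two barriers can also be read at the level of the geometries. The methyl member has a barrier for the methyl member of 34.3 kcal/mol in electronic energy above the minimum at the reactant end of the path at B3LYP-D3(BJ)/def2-SVP in the gas phase. The bromo member shows a barrier for the bromo member of 36.2 kcal/mol in electronic energy above the minimum at the reactant end of the path at B3LYP-D3(BJ)/def2-SVP in the gas phase.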